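Exam question: for the step `C[N+:8](=[CH2:6])[N-:5]C(=O)C(F)(F)F.FC(F)C[C:7]#[CH:3]>>C[N:8]1[CH2:6][CH:3]=[C:7](CC(F)F)[N:5]1C(=O)C(F)(F)F`, what happens, how high is the barrier, and what does the transition state look like?

The forecaster could see the structures and the bonds that change; it could see no number of the calculation. As drawn, from left to right, this step is a 1,3-dipolar cycloaddition of an azomethine imine to an alkyne. Partner A is `[CH2:6]=[N+:8](C)[N-:5]C(=O)C(F)(F)F`, which bears N5, C6 and N8, and partner B is `[CH:3]#[C:7]CC(F)F`, which bears C3 and C7. In partner A, N8 carries a methyl group and is doubly bonded to C6, while N5 carries the trifluoroacetyl group. In partner B, C3 is the alkyne end that bears hydrogen, and C7 bears the difluoroethyl arm. C6-C3 and N5-C7 form, C3-C7 drops from a triple to a double bond, and C6-N8 drops to a single bond. The product has a five-membered ring.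

The forecaster reasoned that C6 would be the most electrophilic site of partner A, and that C3 would be the most accessible end of partner B. The forecaster argued that the trifluoroacetyl carbonyl would pull on the lone pair of N5, and that N5 would then be a sluggish nucleophile toward C7. It expected the carbon-carbon distance at the saddle point to be shorter than the nitrogen-carbon distance. For the barrier, the forecaster argued that the triple bond would have to bend, and that the trifluoroacetyl group would dampen the reactivity of partner A. It inferred one figure for the barrier from these points. The forecaster pictured one short forming bond and one long one, and it concluded that the transition state would be central.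

Now the calculation. What follows is free energy (harmonic, 1 M) at ωB97M-V/def2-TZVP on geometries from B3LYP-D3(BJ)/def2-SVP in the gas phase, with each barrier counted from the complex of the two partners, wherever nothing else is named. The optimised saddle point has a single imaginary frequency of 409i cm-1. The carbon-carbon contact there comes out as a C6-C3 distance of 2.05 Å at the transition state. The forecast of 2.20 Å for C6-C3 was 0.15 Å too long, which counts as a hit. The computed geometry has an N5-C7 distance of 2.58 Å; the forecast of 2.52 Å for N5-C7 was 0.06 Å too short, which counts as a hit. The ring closes at the other end of the path, with a C6-C3 distance of 1.51 Å at the product end of the path and an N5-C7 distance of 1.44 Å.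

The climb to the saddle point comes to an 18.7 kcal/mol barrier in free energy (harmonic, 1 M) above the complex of the two partners at ωB97M-V/def2-TZVP//B3LYP-D3(BJ)/def2-SVP in the gas phase. The blind forecast of 23.0 kcal/mol for the barrier in free energy (harmonic, 1 M) above the complex of the two partners at ωB97M-V/def2-TZVP//B3LYP-D3(BJ)/def2-SVP in the gas phase was 4.3 kcal/mol too high. Past the saddle point comes a reaction energy of -39.9 kcal/mol in free energy (harmonic, 1 M) between the minima at the two ends of the path at ωB97M-V/def2-TZVP//B3LYP-D3(BJ)/def2-SVP in the gas phase. Reaching the transition state costs each partner distortion: the electronic distortion energy of partner A at B3LYP-D3(BJ)/def2-SVP in the gas phase, 15.2 kcal/mol, is larger than that of partner B, 10.7 kcal/mol. Between the two stands an electronic interaction energy of -25.4 kcal/mol between the two distorted partners at the transition state at B3LYP-D3(BJ)/def2-SVP in the gas phase.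

What remains is the look of the transition state. The path has a single stage. Charges are IAO charges and bond orders are Wiberg bond orders in the IAO basis, at B3LYP-D3(BJ)/def2-SVP. The forming bonds show a C6-C3 bond order of 0.41 at the transition state and an N5-C7 bond order of 0.16. C6-C3 stands at 40% of its change in bond order, and N5-C7 stands at 15% of its change in bond order. On average the two forming bonds stand at 28% of their change in bond order. The blind forecast that the transition state would be central does not hold: the transition state is early.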